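What was the forecaster's first thought on seeing `FC(F)(F)[C:2]1=[CH:6]CCC1.C[C:7](=[O:8])[O:3][OH:1]>>FC(F)(F)[C@:2]12CCC[C@H:6]1[O:1]2.C[C:7]([OH:8])=[O:3]`? The step drawn here, read from left to right, is an epoxidation of an alkene by a peracid (the Prilezhaev reaction). Partner A is `FC(F)(F)[C:2]1=[CH:6]CCC1`, which bears C2 and C6, and partner B is `C[C:7](=[O:8])[O:3][OH:1]`, which bears O1, O3, C7, O8 and H1.

Read the structures as you would on the board. In partner A the trifluoromethyl group stands on C2, C6 carries one hydrogen, and both carbons belong to a five-membered ring. In partner B, O1 carries H1 and is joined to O3, O3 is joined to C7, and C7 also bears the carbonyl oxygen O8. So C2-O1, C6-O1 and H1-O8 form, while O1-H1 and O1-O3 break.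

What barrier did the forecaster look for? The forecaster reasoned that the trifluoromethyl group would weaken the double bond as a nucleophile. It expected the barrier to be raised by that group. Where should the oxygen sit? The forecaster judged C2 to be the electron-poorer carbon, probably mistakenly, since a trifluoromethyl group usually leaves the far carbon, here C6, poorer in pi density. From its premise the forecaster reasoned that C6 would keep more of the pi density, so O1 should stand close to C6. And the hydrogen? The forecaster assumed that proton transfer would trail oxygen transfer, so O1-H1 should be stretched only slightly. The forecaster concluded that O1-O3 would be partly broken and the carbon-oxygen bonds partly formed, so the transition state should be central.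

Now to the saddle point itself. The optimised structure has C6-O1 measuring 2.12 Å at the transition state. The forecast of 2.00 Å for C6-O1 was 0.12 Å too short, which counts as a hit. On the other carbon, C2-O1 at the transition state, 1.97 Å, is shorter than C6-O1, 2.12 Å. So the guess that O1 would sit toward C6 does not hold. What about the hydrogen? Its bond to O1 goes from O1-H1 measuring 0.99 Å at the reactant end of the path to O1-H1 measuring 1.03 Å at the transition state. The forecast of 1.08 Å for O1-H1 was 0.05 Å too long, which counts as a hit. Toward O8, O1-H1 at the transition state, 1.03 Å, is shorter than H1-O8, 1.55 Å.

The charges are IAO charges and the bond orders are of Wiberg's kind, in the IAO basis, at B3LYP-D3(BJ)/def2-SVP. How far has each bond come? At the oxygen-oxygen bond, O1-O3 stands at 50% of its change in bond order at the transition state. Turn to the alkene carbons: C2-O1 stands at 38% of its change in bond order, and C6-O1 stands at 33% of its change in bond order. At the hydrogen, O1-H1 stands at 15% of its change in bond order, and H1-O8 stands at 15% of its change in bond order. Set two of the breaking bonds side by side: the bond order of O1-O3 at the transition state, 0.49, is smaller than that of O1-H1, 0.67. Set two of the forming bonds beside them: the bond order of C6-O1 at the transition state, 0.29, is larger than that of H1-O8, 0.19. Look also at the bonds around C7 and at the alkene bond: the saddle point has an O3-C7 bond order of 1.34 at the transition state, a C2-C6 bond order of 1.43 and a C7-O8 bond order of 1.56. The several forming and breaking bonds have made 30% of their change in bond order on average. The blind forecast that the transition state would be central does not hold: the transition state is early.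

What of the sequence? Along the path the bonds change in one stage, and along the path O1-O3 changes before O1-H1. Along the path H1-O8 and O1-H1 change together.

What does the step cost, and what does it pay back? What follows is electronic energy at M06-2X/def2-TZVP on geometries from B3LYP-D3(BJ)/def2-SVP in the gas phase, with each barrier counted from the complex of the two partners, wherever nothing else is named. Across the step, the calculation arrives at a reaction energy of -57.3 kcal/mol at M06-2X/def2-TZVP//B3LYP-D3(BJ)/def2-SVP in the gas phase, in electronic energy, between the minima at the two ends of the path. Which pair of frontier orbitals sits closer? The gap from the HOMO of partner A to the LUMO of partner B at B3LYP-D3(BJ)/def2-SVP, 6.9 eV, is smaller than the gap from the HOMO of partner B to the LUMO of partner A at B3LYP-D3(BJ)/def2-SVP, 7.4 eV. The two orbitals in that gap are the HOMO of partner A at -7.3 eV at B3LYP-D3(BJ)/def2-SVP and the LUMO of partner B at -0.4 eV at B3LYP-D3(BJ)/def2-SVP. How much charge crosses at the saddle point? Partner A has given up 0.34 e of charge at the transition state, and partner B has taken up 0.34 e of charge at the transition state.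

Does the medium move the barrier? Going from the gas phase to a conductor-like polarizable continuum model of acetonitrile at B3LYP-D3(BJ)/def2-SVP, in electronic energy, lowers the barrier, counted from the separated molecules, by 1.7 kcal/mol. Going from the gas phase to the SMD (solvation model based on density) continuum model of toluene at B3LYP-D3(BJ)/def2-SVP, in electronic energy, moves the barrier, counted from the separated molecules, by 0.5 kcal/mol: the two values count as about the same.

How high is the barrier itself? Level after level on the same structures (the saddle point and the minima on both sides, from B3LYP-D3(BJ)/def2-SVP), the barrier in electronic energy above the complex of the two partners in the gas phase reads 21.8 kcal/mol at B3LYP-D3(BJ)/def2-SVP, 33.8 kcal/mol at M06-2X/6-31G(d), 24.2 kcal/mol at PBE0-D3(BJ)/def2-SVP, 30.4 kcal/mol at ωB97M-V/def2-TZVP and 34.3 kcal/mol at M06-2X/def2-TZVP. The blind forecast of 21.0 kcal/mol for the barrier in electronic energy above the complex of the two partners at M06-2X/def2-TZVP//B3LYP-D3(BJ)/def2-SVP in the gas phase was 13.3 kcal/mol too low.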